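On seeing `O=[CH:3][NH:8]C[C:1](O)=[CH2:2]>>O=[CH:3][CH2:2][C:1]1(O)C[NH:8]1`, the forecaster thought of a formyl group migrating from nitrogen to carbon across the enol double bond.

What does the drawing itself say? On the left, the formyl carbon C3 is bonded to the nitrogen N8, and N8 is joined through a methylene carbon to C1. C1 carries the hydroxyl group and a double bond to C2. On the right, C3 is bonded to C2, and a three-membered ring holds N8, C1 and that methylene carbon. So N8-C3 breaks, C3-C2 and N8-C1 form, and C1-C2 drops to a single bond.

What should such a change cost? The forecaster reasoned that N8-C3 would be expensive to break, being an amide bond strengthened by delocalization of the nitrogen lone pair. The forecaster expected that this stabilization would be lost before any compensating bond was well formed. The forecaster judged that the closure at N8-C1 would give a three-membered ring little more stable than the reactant, if at all. It also thought the reach of C3 from N8 over to C2 would be geometrically awkward. The forecaster concluded that all of these costs would show up in the barrier.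

What should the top of the climb look like? With little driving force and much bond reorganization, the forecaster inferred that the transition state would be late. The breaking amide bond should already be largely stretched at that point. The two forming bonds should still be fairly long but committed. The forecaster expected N8-C1 to be the shorter of the two because the ring closure would act at short range.

How high is the climb, then? What follows is electronic energy at ωB97M-V/def2-TZVP on geometries from B3LYP-D3(BJ)/def2-SVP in the gas phase wherever nothing else is named, with each barrier counted from the minimum at the reactant end of the path. The overall balance of the step comes to a reaction energy of 23.9 kcal/mol in electronic energy between the minima at the two ends of the path at ωB97M-V/def2-TZVP//B3LYP-D3(BJ)/def2-SVP in the gas phase. For the climb itself, the calculation gives a barrier in electronic energy above the minimum at the reactant end of the path at ωB97M-V/def2-TZVP//B3LYP-D3(BJ)/def2-SVP in the gas phase that comes to 68.5 kcal/mol. The blind forecast of 55.0 kcal/mol for the barrier in electronic energy above the minimum at the reactant end of the path at ωB97M-V/def2-TZVP//B3LYP-D3(BJ)/def2-SVP in the gas phase was 13.5 kcal/mol too low.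

How long are the forming bonds at the top? The new carbon-carbon bond comes up for inspection here. The optimised structure has C3-C2 measuring 1.70 Å at the transition state. The forecast of 2.15 Å for C3-C2 was 0.45 Å too long. The finished bond has C3-C2 measuring 1.51 Å at the product end of the path.

The bond that closes the ring is the next to ask about. The computed geometry has N8-C1 measuring 1.86 Å at the transition state. The forecast of 2.00 Å for N8-C1 was 0.14 Å too long, which counts as a hit. But the guess that N8-C1 would be the shorter of the two forming bonds does not hold: C3-C2 is the shorter at the transition state. The finished ring bond has N8-C1 measuring 1.44 Å at the product end of the path.

What of the bond that breaks? The amide bond goes from N8-C3 measuring 1.37 Å at the reactant end of the path to N8-C3 measuring 1.65 Å at the transition state. Beside the ring bond, N8-C3 at the transition state, 1.65 Å, is shorter than N8-C1, 1.86 Å.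

One convention has to stand before the next questions. By bond order is meant the Wiberg bond order in the IAO basis, by charge the IAO charge, at B3LYP-D3(BJ)/def2-SVP.

Where does the electron density go on the way up? The hydroxyl-bearing carbon shows 0.20 e on C1 at the reactant end of the path and then 0.35 e on C1 at the transition state. The nitrogen shows -0.35 e on N8 at the reactant end of the path and then -0.38 e on N8 at the transition state.

What moves in the crossing itself? The motion over the top comes with a single imaginary frequency of 548i cm-1. Of the stretching of the three forming and breaking bonds in the imaginary mode, N8-C1 makes up 54%, while of the stretching of the three forming and breaking bonds in the imaginary mode, C3-C2 makes up 20%.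

How far has each bond come? The calculation has a bond order of 0.74 for C3-C2 at the transition state, a bond order of 0.43 for N8-C1 and a bond order of 0.68 for N8-C3. The old double bond stands at a bond order of 1.11 for C1-C2. C3-C2 has covered 75% of the way to its product bond order, while N8-C1 has covered 43% of the way to its product bond order. For the bond that breaks, N8-C3 has covered 42% of the way to its product bond order.

In what sequence do these changes run? The path has a single stage. Along the path C3-C2 changes before N8-C3, and along the path N8-C1 and N8-C3 change together. The three forming and breaking bonds have made 54% of their change in bond order on average at the transition state. On the position along the path, the blind forecast that the transition state would be late does not hold: the transition state is central.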